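`Clc1ccccc1C(c1ccccc1Cl)[S@H+:9][SiH2-:6]>>Clc1ccccc1C(c1ccccc1Cl)[S:9][SiH3:6]`

`Clc1cccc(C(c2cccc(Cl)c2)[S@H+:9][SiH2-:6])c1>>Clc1cccc(C(c2cccc(Cl)c2)[S:9][SiH3:6])c1`

The two reactions drawn here belong to one class: read from left to right, each is a shift of a hydrogen from sulfur to silicon in the Lewis adduct of a silylene with a single thiol molecule, the second half of the insertion into the S-H bond, computed in the gas phase.

The single change between the two structures is the position of the chlorine atom on each of the two benzene rings: in the 2-chlorophenyl member it stands on the ring carbon adjacent to the point of attachment, and in the 3-chlorophenyl member it stands one ring carbon along from there. Each reactant has one saturated carbon that holds both chlorophenyl rings, one hydrogen and S9. S9 carries a formal positive charge and three bonds: to that carbon, to H9 and to Si6. Si6 carries a formal negative charge and holds two hydrogens in addition to its bond to S9. In both reactions one bond forms, Si6-H9, and one breaks, S9-H9. The bond between Si6 and S9 is drawn single on both sides. The ring carbon bearing chlorine lies three bonds from S9 in the 2-chlorophenyl member and four bonds from S9 in the 3-chlorophenyl member; in neither member is the chlorine atom bonded to a reacting atom or to a neighbour of one. The products carry no formal charges. In each, S9 has two bonds, to the saturated carbon and to Si6, and Si6 holds three hydrogens, the former H9 among them. Each product is a neutral silyl sulfide that keeps both chlorophenyl rings of its reactant.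

Which barrier is the lower is said only for gaps over 1.0 kcal/mol; the zero of both barriers is the reactant at its lowest located minimum; each structure is the one optimised at B3LYP-D3(BJ)/def2-SVP, whatever the level of its energy; the numbers compared are electronic energies in the gas phase. The barriers at B3LYP-D3(BJ)/def2-SVP are 14.5 kcal/mol for the 2-chlorophenyl member and 15.4 kcal/mol for the 3-chlorophenyl member: 0.9 kcal/mol apart, and so too close to call. At ωB97M-V/def2-TZVP the calculation gives 17.7 kcal/mol for the 2-chlorophenyl member and 19.0 kcal/mol for the 3-chlorophenyl member: the 2-chlorophenyl member has the lower barrier, by 1.3 kcal/mol. Set against B3LYP-D3(BJ)/def2-SVP, ωB97M-V/def2-TZVP moves the 2-chlorophenyl member's barrier by +3.2 kcal/mol and the 3-chlorophenyl member's by +3.6 kcal/mol; taken as the 3-chlorophenyl member's barrier less the 2-chlorophenyl member's, the gap is +0.9 kcal/mol at B3LYP-D3(BJ)/def2-SVP and +1.3 kcal/mol at ωB97M-V/def2-TZVP, a move of 0.4 kcal/mol. With 123 pairs of 117 reactions of this class counted, barriers move by 3.8 kcal/mol in the median, gaps by 0.5 kcal/mol, each taken without its sign; in eight of ten pairs the gap moves by 0.9 kcal/mol at most; taken over the 50 pairs whose gap is called at B3LYP-D3(BJ)/def2-SVP: the same order at ωB97M-V/def2-TZVP in 42, the other order in none, too close to call in 8; this pair is one of those counted. When a further pair of the class is taken up, take the gap at B3LYP-D3(BJ)/def2-SVP as the estimate of the gap at ωB97M-V/def2-TZVP, usually to within 0.9 kcal/mol; a single barrier is another matter: its median move, 3.8 kcal/mol, is at least twice the gap's, 0.5 kcal/mol; none of these numbers says how accurate either level is. The gap of this pair moves by 0.4 kcal/mol, which lies within the 0.9 kcal/mol that covers eight cases of ten; at B3LYP-D3(BJ)/def2-SVP the two are too close to call; at ωB97M-V/def2-TZVP the 2-chlorophenyl member has the lower barrier.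

How often such an estimate holds was counted on some computed cases of the class; for further cases it may hold less often.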